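Notes to self, starting at the reactant end, with every bond still as drawn. The reactant is `C/[CH:9]=[C:6](\C)[CH2:3][NH2:1]`. N1 carries H1 and is bonded to the methylene carbon C3. C3 hangs on the alkene carbon C6, and C6 is double-bonded to C9, which carries H9. Each alkene carbon also holds a methyl group, and these come through untouched.

The products are `[NH:1]=[CH2:3]`, `C[C:9]#[C:6]C` and `[H][H]`. One molecule goes to three fragments. Reading the two sides against each other gives the bookkeeping. N1-H1 breaks. C9-H9 breaks. C3-C6 breaks. H1-H9 forms. C3-N1 rises to a double bond, and C6-C9 goes from double to triple as drawn. The reacting atoms N1, H1, H9, C9, C6 and C3 close a ring of six atoms in the transition state.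

Questions to carry along the path. Does all this happen in one go, or is there a stop on the way? Where in the bond-changing stretch does the transition state lie? Do the two bonds to hydrogen give way together or one after the other? How high is the climb?

Two conventions to fix at this point. On bond orders: the bond orders are of Wiberg's kind, in the IAO basis. And for energies, what follows is electronic energy at B3LYP-D3(BJ)/def2-SVP in the gas phase wherever nothing else is named, with each barrier counted from the minimum at the reactant end of the path.

On the shape of the route, the calculation gives a plain answer: the path runs in one stage.

Now walk it. The thing to watch at the opening stop is the gap from H1 to H9 across the ring, next to the carbon-carbon link that holds the two heavy fragments to each other. According to the calculation, 24% into the stretch of the path in which the bonds change, the electronic energy at B3LYP-D3(BJ)/def2-SVP in the gas phase stands at 54.4 kcal/mol above the minimum at the reactant end of the path; H1-H9 is 1.57 Å long (bond order 0.02), C9-H9 is 1.11 Å long (0.88), C3-C6 is 2.10 Å long (0.78), N1-H1 is 1.03 Å long (0.89).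

Next question is where the top comes. The calculation says that the transition state comes at 63% of the stretch of the path in which the bonds change. Going by the bonds themselves, judged by how far the bond changes have come, the transition state is late.

The height at that top is a 99.7 kcal/mol barrier in electronic energy above the minimum at the reactant end of the path at B3LYP-D3(BJ)/def2-SVP in the gas phase. A single-point energy on the same geometry gives a 105.8 kcal/mol barrier in electronic energy above the minimum at the reactant end of the path at ωB97M-V/def2-TZVP//B3LYP-D3(BJ)/def2-SVP in the gas phase.

Then the two hydrogens. Each has to let go of its heavy atom for the new molecule to form. On their sequence the calculation finds that along the path C9-H9 and N1-H1 change together.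

Final stop is the product end. Look there at the new hydrogen molecule and at what still links the three fragments. The calculation finds that 99% into the stretch of the path in which the bonds change, the electronic energy at B3LYP-D3(BJ)/def2-SVP in the gas phase stands at 88.2 kcal/mol above the minimum at the reactant end of the path; H1-H9 is 0.77 Å long (bond order 0.91), C9-H9 is 2.24 Å long (0.02), C3-C6 is 2.50 Å long (0.06), N1-H1 is 1.89 Å long (0.07).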